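`[CH:6]#[N+:2][S-:4].C[C:5](C)=[CH:8]c1ncco1`

As drawn, the reaction joins the dipole `[CH:6]#[N+:2][S-:4]` to a trisubstituted alkene. C5 of that alkene carries two methyl groups, and C8 carries one hydrogen and a heteroaryl ring. Two bonds form, C6-C8 and S4-C5, and both ends of the alkene are reacting atoms. The one change between the two members sits on C8, an atom of the new bond C6-C8, and leaves the dipole and C5 untouched. The oxazol-2-yl member `C[C:5](C)=[CH:8]c1ncco1` has a five-membered ring there, attached through the carbon between ring nitrogen and ring oxygen. The 4-pyridyl member `CC(C)=Cc1ccncc1` has a six-membered ring, with its nitrogen opposite the point of attachment.

The forecaster reasoned that conjugation with the ring on C8 would be the decisive factor. It thought the 4-pyridyl ring would accept electron density well and delocalize a developing charge on the attached carbon. The forecaster judged that the oxazol-2-yl ring would pull charge out of C8 more weakly. The forecaster expected the 4-pyridyl member to have the lower barrier, and it guessed a size for the gap.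

For the energies, barriers are counted from the separated molecules; unless something else is named they are given in electronic energy, in the gas phase, at ωB97M-V/def2-TZVP//B3LYP-D3(BJ)/def2-SVP. The blind forecast that the 4-pyridyl member would have the lower barrier holds: the barrier in electronic energy above the separated molecules at ωB97M-V/def2-TZVP//B3LYP-D3(BJ)/def2-SVP in the gas phase for the 4-pyridyl member, 10.0 kcal/mol, is lower than that for the oxazol-2-yl member, 11.1 kcal/mol. On the size of the gap, the blind forecast of 1.5 kcal/mol for the gap by which the 4-pyridyl member would lie below the other, both barriers taken in electronic energy above the separated molecules at ωB97M-V/def2-TZVP//B3LYP-D3(BJ)/def2-SVP in the gas phase, came out 0.4 kcal/mol too large, which counts as a hit. Across the change of ring on C8, the barrier in electronic energy above the separated molecules at ωB97M-V/def2-TZVP//B3LYP-D3(BJ)/def2-SVP in the gas phase of the 4-pyridyl member lies 1.1 kcal/mol below that of the oxazol-2-yl member.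

Now the transition states. Bond orders are Wiberg bond orders in the IAO basis, at B3LYP-D3(BJ)/def2-SVP. The new bond at the changed carbon is the one to look at now. The optimised structures have 2.20 Å for C6-C8 and 2.77 Å for S4-C5 at the transition state of the oxazol-2-yl member, and 2.21 Å for C6-C8 and 2.84 Å for S4-C5 at the transition state of the 4-pyridyl member. The two members are about the same in the C6-C8 distance, the share of its change in bond order that C6-C8 has made and the share of its change in bond order that S4-C5 has made, all at the transition state. Turning to the other end of the alkene, S4-C5 at the transition state of the 4-pyridyl member, 2.84 Å, is longer than that bond at the transition state of the oxazol-2-yl member, 2.77 Å. For the balance between the new bonds, C6-C8 and S4-C5 are about equally far along at the transition state of the oxazol-2-yl member. Along the path, the transition state is early in both members. At the end of the step, the reaction energy in electronic energy between the separate, relaxed molecules of the two sides at ωB97M-V/def2-TZVP//B3LYP-D3(BJ)/def2-SVP in the gas phase for the 4-pyridyl member, -51.1 kcal/mol, is lower than that for the oxazol-2-yl member, -49.1 kcal/mol. The barrier in electronic energy above the separated molecules at B3LYP-D3(BJ)/def2-SVP in the gas phase for the 4-pyridyl member, 5.2 kcal/mol, is lower than that for the oxazol-2-yl member, 7.1 kcal/mol.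

How does the barrier go with the S4-C5 distance at the transition state?

In this pair the lower barrier in electronic energy above the separated molecules at ωB97M-V/def2-TZVP//B3LYP-D3(BJ)/def2-SVP in the gas phase goes with the longer S4-C5 distance at the transition state.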